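The larger reactant, `[H]/N=[CH:8]/[NH:2][C:4](O)=[CH2:7]`, carries its reacting atoms in a row. C8 is an imine carbon bonded to the nitrogen N2. N2 is bonded to C4, and C4 bears a hydroxyl group and a double bond to the methylene carbon C7. The other reactant, `C=[CH2:3]`, is plain ethylene, with nothing but hydrogens on C3. The products are `[H]/N=[CH:8]/[CH:3]=C` and `[H]/[N:2]=[C:4](\O)[CH3:7]`.

Setting the two sides next to each other gives the list of changes. C8-C3 forms and C7-H3 forms. H3-C3 breaks and N2-C8 breaks. In the drawing, C7-C4 drops to a single bond and C4-N2 rises to a double bond. The six atoms H3, C3, C8, N2, C4 and C7 make up a ring at the saddle point. In the product C7 is a methyl carbon, and the imine carbon C8 sits on a vinyl group in place of a nitrogen.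

What would one expect from the drawings alone? The forecaster reasoned that the cost would come from breaking a vinylic bond to hydrogen on an unactivated alkene and a stable carbon-nitrogen single bond in one step. It reasoned that the hydroxyl group and the nitrogen would help by pushing electron density toward C7, and that N2 could turn into a doubly bonded nitrogen. The forecaster thought that no strongly polarised acceptor was at hand, so it expected a high barrier. On geometry, the forecaster argued that a light hydrogen should shift readily while a bond between two heavy atoms should stay long. It therefore expected C7-H3 to stand about in the middle of its change in bond order, and it expected C8-C3 to have only a fraction of its final order.

Now the picture at the saddle point. The calculation gives 2.35 Å for C8-C3 and 1.15 Å for C7-H3 and 1.92 Å for H3-C3 and 1.44 Å for N2-C8 at the transition state. On the new carbon-carbon bond: the forecast of 2.20 Å for C8-C3 was 0.15 Å too short, which counts as a hit. On the new bond to hydrogen: the forecast of 1.40 Å for C7-H3 was 0.25 Å too long.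

How far has each bond changed there? A word on the measure is needed: bond orders are Wiberg bond orders in the IAO basis and charges are IAO charges, at B3LYP-D3(BJ)/def2-SVP on the data set's geometries. For the hydrogen, the calculation finds that C7-H3 has made 80% of its change in bond order at the transition state, and H3-C3 has made 84% of its change in bond order. The calculation thus puts C7-H3 further along than the roughly midway point that was forecast. For the two bonds at C8, it finds that C8-C3 has made 25% of its change in bond order, and N2-C8 has made 14% of its change in bond order. On the two forming bonds: the blind forecast that C7-H3 would be further along than C8-C3 at the transition state holds: at the transition state, C7-H3 is further along than C8-C3. The hydrogen's old carbon is worth a look as well, and the calculation shows C3 with a charge of -0.40 e at the transition state and C8 with a charge of 0.12 e. The backbone between C7 and N2 shows C7-C4 with a bond order of 1.12 and C4-N2 with a bond order of 1.45. Over the whole set, on average the four forming and breaking bonds stand at 51% of their change in bond order, and this is a central transition state.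

That leaves the energies, and the convention comes with them: the level is B3LYP-D3/TZVP in the gas phase and the energies are given in electronic energy, unless something else is named; a barrier is counted from the separate reactants, each as the data set optimised it on its own. The energies are the RGD1 data set's own, at B3LYP-D3/TZVP; the set assigned the saddle point to this reaction with a trained classifier and reports no path followed from it at a DFT level; bond orders and charges are ours, at B3LYP-D3(BJ)/def2-SVP on the data set's geometries. For the forward step the calculation gives a barrier in electronic energy at B3LYP-D3/TZVP in the gas phase (above the separate reactants, each as the data set optimised it on its own) that comes to 64.0 kcal/mol. On the height of the barrier: the blind forecast of 46.0 kcal/mol for the barrier in electronic energy at B3LYP-D3/TZVP in the gas phase (above the separate reactants, each as the data set optimised it on its own) was 18.0 kcal/mol too low. Between the two sides the calculation gives a reaction energy in electronic energy at B3LYP-D3/TZVP in the gas phase (between the molecules of the two sides, each as the data set optimised it on its own) that comes to -13.9 kcal/mol. For the way back it gives a 77.9 kcal/mol reverse barrier in electronic energy at B3LYP-D3/TZVP in the gas phase (above the separate products, each as the data set optimised it on its own).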